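`COC(=O)C[C:5]1=[C:7](C(F)(F)F)[N:6](C)[C:1](=[O:9])[C:4]1=O>>COC(=O)C[C:5](/[C:7](C(F)(F)F)=[N:6]/C)=[C:4]=O.[C-:1]#[O+:9]`

`CC(=O)N(C)[C:5]1=[C:7](C(F)(F)F)[N:6](C)[C:1](=[O:9])[C:4]1=O>>CC(=O)N(C)[C:5](/[C:7](C(F)(F)F)=[N:6]/C)=[C:4]=O.[C-:1]#[O+:9]`

Read from left to right, both reactions drawn here are of one class: each is a loss of carbon monoxide from a pyrrole-2,3-dione to an imidoylketene.

The (methoxycarbonyl)methyl member and the acetyl(methyl)amino member share one five-membered ring, closed by C1, C4, C5, C7 and N6. In both, N6 carries a methyl group, C7 carries a trifluoromethyl group, C1 and C4 are carbonyl carbons, with O9 on C1, and a ring double bond joins C5 and C7. The same two bonds break in each reaction: N6-C1 and C1-C4. Both of these bonds end at C1, so this atom leaves the ring with O9 as carbon monoxide, and C1-O9 rises to a triple bond. What remains is an open chain running from N6 through C7 and C5 to C4. N6-C7 rises to a double bond, which makes an imine unit with the methyl group on N6 and the trifluoromethyl group on C7. C5-C7 drops to a single bond. C4-C5 rises to a double bond, and with its oxygen C4 completes the ketene unit. Each reaction thus gives an imidoylketene and carbon monoxide. The one group that differs stands on C5: a methylene carbon bearing a methyl ester in the (methoxycarbonyl)methyl member, a nitrogen bearing a methyl and an acetyl group in the acetyl(methyl)amino member. C5 is bonded directly to C7 and to C4, an end of the breaking C1-C4 bond, and the group stays on C5 in the imidoylketene.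

The zero of both barriers is the reactant at its lowest located minimum; no lower barrier is named where the two lie within 1.0 kcal/mol; the geometries come from B3LYP-D3(BJ)/def2-SVP for both levels; electronic energy and the gas phase apply to every barrier here.

For the (methoxycarbonyl)methyl member the barrier at B3LYP-D3(BJ)/def2-SVP is 51.2 kcal/mol, for the acetyl(methyl)amino member it is 49.8 kcal/mol; between the two lies a gap of 1.4 kcal/mol, the acetyl(methyl)amino member being the lower.

The (methoxycarbonyl)methyl member comes to a barrier of 46.1 kcal/mol at B3LYP-D3(BJ)/def2-TZVP, the acetyl(methyl)amino member to one of 44.4 kcal/mol: the two lie 1.7 kcal/mol apart, and the acetyl(methyl)amino member has the lower barrier.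

The (methoxycarbonyl)methyl member's barrier moves by -5.1 kcal/mol from B3LYP-D3(BJ)/def2-SVP to B3LYP-D3(BJ)/def2-TZVP, the acetyl(methyl)amino member's by -5.4 kcal/mol; the gap between the two, counted as the acetyl(methyl)amino member's barrier less the (methoxycarbonyl)methyl member's, changes from -1.4 kcal/mol to -1.7 kcal/mol, by 0.3 kcal/mol.

For the 202 pairs counted in this class, which 139 reactions make up, 5.1 kcal/mol is the median size of a barrier's move and 0.3 kcal/mol that of a gap's; eight of ten gaps move by 0.5 kcal/mol or less; the order that is called at B3LYP-D3(BJ)/def2-SVP, in 139 pairs, stands at B3LYP-D3(BJ)/def2-TZVP in 126, is turned round in none and is too close to call in 13; this pair is one of those counted.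

Where a further pair of the class comes in, the gap at B3LYP-D3(BJ)/def2-SVP carries over to B3LYP-D3(BJ)/def2-TZVP as it is, within 0.5 kcal/mol in eight cases of ten; the barriers themselves move at least twice as far: 5.1 kcal/mol in the median against 0.3 kcal/mol; the 0.5 kcal/mol comes from the spread of the gaps' moves and says nothing of the error of either level.

Here the gap moves by 0.3 kcal/mol, which is within the allowance of 0.5 kcal/mol; and the order stands: the lower barrier is the acetyl(methyl)amino member's at B3LYP-D3(BJ)/def2-SVP and at B3LYP-D3(BJ)/def2-TZVP.

How often such an estimate holds was counted on some computed cases of the class; for further cases it may hold less often.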